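Eyes on the board, please: `COC(=O)[c:9]1[cH:6][cH:1]o[cH:7]1.FC[CH:2]=[O:8]>>COC(=O)[C:9]1=[CH:6][C@@H:1]2O[C@H:7]1[O:8][C@H:2]2CF`. What sits on or next to the reacting atoms? In the five-membered ring, the ester group stands on C9, and C9 is joined to C7. The ring oxygen links C7 to C1, and C1 and C7 each carry a hydrogen. In the small partner, C2 is the aldehyde carbon: it bears a hydrogen and the fluoromethyl group, and it is double-bonded to O8.

Now you can follow the bonds. Two bonds form, C1-C2 and C7-O8. C1-C6 drops to a single bond, C9-C7 drops to a single bond, C6-C9 rises to a double bond and C2-O8 drops to a single bond. As drawn, from left to right, this step is a hetero-Diels-Alder reaction of a diene with a heterodienophile.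

At the saddle point, the reacting atoms form a ring of six atoms, and the shape is exo. That saddle point and the minima on both sides were optimised at B3LYP-D3(BJ)/def2-SVP, and every other level you meet today is a single point on those geometries. Two questions are open. How high is the barrier, and how far does the number differ from level to level?

For what comes next, energies are given in electronic energy at B3LYP-D3(BJ)/def2-SVP in the gas phase and a barrier is counted from the separated molecules, unless something else is named. The calculation gives a 19.5 kcal/mol barrier above the separated molecules, in electronic energy at B3LYP-D3(BJ)/def2-SVP in the gas phase.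

What about the other levels? Take them one name at a time. The first single point gives a 25.5 kcal/mol barrier above the separated molecules, in electronic energy at B3LYP/def2-SVP//B3LYP-D3(BJ)/def2-SVP in the gas phase. Change the basis set and you read an 18.2 kcal/mol barrier above the separated molecules, in electronic energy at B3LYP-D3(BJ)/6-31G(d)//B3LYP-D3(BJ)/def2-SVP in the gas phase. The next name brings a 15.8 kcal/mol barrier above the separated molecules, in electronic energy at PBE0-D3(BJ)/def2-SVP//B3LYP-D3(BJ)/def2-SVP in the gas phase. Two levels remain, and the first of them yields a 22.9 kcal/mol barrier above the separated molecules, in electronic energy at ωB97X-D/6-311+G(d,p)//B3LYP-D3(BJ)/def2-SVP in the gas phase. The last one yields a 24.6 kcal/mol barrier above the separated molecules, in electronic energy at ωB97X-D/def2-TZVP//B3LYP-D3(BJ)/def2-SVP in the gas phase.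

Now look at the two ends of the path. What separates the two sides? The geometry's own level gives a reaction energy of 2.3 kcal/mol between the separate, relaxed molecules of the two sides, in electronic energy at B3LYP-D3(BJ)/def2-SVP in the gas phase. Go through the same names again and you have a reaction energy of 8.1 kcal/mol between the separate, relaxed molecules of the two sides, in electronic energy at B3LYP/def2-SVP//B3LYP-D3(BJ)/def2-SVP in the gas phase. Then comes a reaction energy of 0.1 kcal/mol between the separate, relaxed molecules of the two sides, in electronic energy at B3LYP-D3(BJ)/6-31G(d)//B3LYP-D3(BJ)/def2-SVP in the gas phase. Next you find a reaction energy of -5.4 kcal/mol between the separate, relaxed molecules of the two sides, in electronic energy at PBE0-D3(BJ)/def2-SVP//B3LYP-D3(BJ)/def2-SVP in the gas phase. The following entry is a reaction energy of 1.1 kcal/mol between the separate, relaxed molecules of the two sides, in electronic energy at ωB97X-D/6-311+G(d,p)//B3LYP-D3(BJ)/def2-SVP in the gas phase. Finally, you have a reaction energy of 2.6 kcal/mol between the separate, relaxed molecules of the two sides, in electronic energy at ωB97X-D/def2-TZVP//B3LYP-D3(BJ)/def2-SVP in the gas phase.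

So how large is each shift in the barrier? Hold each level against the geometry's own, in the same order as before. In the calculation, in electronic energy in the gas phase, the change from B3LYP-D3(BJ)/def2-SVP to B3LYP/def2-SVP//B3LYP-D3(BJ)/def2-SVP raises the barrier, counted from the separated molecules, by 6.0 kcal/mol. Then, in electronic energy in the gas phase, the change from B3LYP-D3(BJ)/def2-SVP to B3LYP-D3(BJ)/6-31G(d)//B3LYP-D3(BJ)/def2-SVP lowers the barrier, counted from the separated molecules, by 1.3 kcal/mol. For the next name, in electronic energy in the gas phase, the change from B3LYP-D3(BJ)/def2-SVP to PBE0-D3(BJ)/def2-SVP//B3LYP-D3(BJ)/def2-SVP lowers the barrier, counted from the separated molecules, by 3.7 kcal/mol. Turning to the remaining pair, in electronic energy in the gas phase, the change from B3LYP-D3(BJ)/def2-SVP to ωB97X-D/6-311+G(d,p)//B3LYP-D3(BJ)/def2-SVP raises the barrier, counted from the separated molecules, by 3.4 kcal/mol. And for the last of them, in electronic energy in the gas phase, the change from B3LYP-D3(BJ)/def2-SVP to ωB97X-D/def2-TZVP//B3LYP-D3(BJ)/def2-SVP raises the barrier, counted from the separated molecules, by 5.1 kcal/mol.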